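In `C[Si](C)(C)[C:2]1=[CH:1][C@H:4](C)[C:9](=[O:3])[CH2:8]1>>C[Si](C)(C)[C:2](/[CH:1]=[CH:4]/C)=[CH2:8].[C-:9]#[O+:3]` two ring bonds have to break, C4-C9 and C8-C9, and no new bond joins two atoms that were apart. Reading the drawing as a synthetic chemist, I see a five-membered ring ketone with the trimethylsilyl group on C2, the methyl group on C4 and the carbonyl carbon C9 held between C4 and C8. Both ring bonds at C9 break, and C9 leaves with its oxygen O3 as carbon monoxide. The carbons left behind have to reorganise their double bonds: C4-C1 rises to a double bond, C2-C8 rises to a double bond, and C1-C2 drops to a single bond, while in the departing carbon monoxide C9-O3 rises to a triple bond. The step drawn here, read from left to right, is a cheletropic loss of carbon monoxide from a cyclic ketone to a diene.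

What I want from the calculation is a number for the climb to the saddle point. The saddle point and the minima on both sides were optimised at B3LYP-D3(BJ)/def2-SVP, and every other level here is a single point on those geometries. How high is the barrier on those structures? What do the two other levels give for the same saddle point? What does each level give for the two sides of the arrow? How far does each barrier lie from the one at the geometry's own level?

What follows is electronic energy at B3LYP-D3(BJ)/def2-SVP in the gas phase wherever nothing else is named, with each barrier counted from the reactant at its lowest located minimum. Losing carbon monoxide from the ring needs a 51.4 kcal/mol barrier in electronic energy above the reactant at its lowest located minimum at B3LYP-D3(BJ)/def2-SVP in the gas phase. A first single point on the same structures comes to a 51.0 kcal/mol barrier in electronic energy above the reactant at its lowest located minimum at B3LYP/6-31G(d)//B3LYP-D3(BJ)/def2-SVP in the gas phase. The second single point comes to a 51.9 kcal/mol barrier in electronic energy above the reactant at its lowest located minimum at M06-2X/def2-TZVP//B3LYP-D3(BJ)/def2-SVP in the gas phase.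

Now the two sides of the arrow, with the ketone on the left and the silyl diene plus carbon monoxide on the right. For this change the calculation arrives at a reaction energy of 29.3 kcal/mol in electronic energy between the separate, relaxed molecules of the two sides at B3LYP-D3(BJ)/def2-SVP in the gas phase. The first single point returns a reaction energy of 26.0 kcal/mol in electronic energy between the separate, relaxed molecules of the two sides at B3LYP/6-31G(d)//B3LYP-D3(BJ)/def2-SVP in the gas phase. The second returns a reaction energy of 23.5 kcal/mol in electronic energy between the separate, relaxed molecules of the two sides at M06-2X/def2-TZVP//B3LYP-D3(BJ)/def2-SVP in the gas phase.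

That leaves the shifts in the barrier, taken in the same order. Going from B3LYP-D3(BJ)/def2-SVP to B3LYP/6-31G(d)//B3LYP-D3(BJ)/def2-SVP, in electronic energy in the gas phase, moves the barrier, counted from the reactant at its lowest located minimum, by 0.4 kcal/mol, which counts as about the same. Then, going from B3LYP-D3(BJ)/def2-SVP to M06-2X/def2-TZVP//B3LYP-D3(BJ)/def2-SVP, in electronic energy in the gas phase, moves the barrier, counted from the reactant at its lowest located minimum, by 0.5 kcal/mol, which counts as about the same.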